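The forecaster thought at once of a hydrogen that walks across a ring. What it had before it was `C=C(C)[C@H:2]1C[CH:9]=[CH:3][CH:1]=[CH:8]1`, a six-membered ring with two double bonds next to each other and two saturated carbons. One of the saturated carbons, C2, carries the hydrogen H2 and the isopropenyl group. The product is `C=C(C)[C:2]1=[CH:8][CH:1]=[CH:3][CH2:9]C1`. In it the former H2 stands on C9, the other end of the ring's diene.

The drawn structures give the bookkeeping. H2-C2 breaks and H2-C9 forms. C2-C8 rises to a double bond and C8-C1 drops to a single bond. C1-C3 rises to a double bond and C3-C9 drops to a single bond. The ring stays a six-membered ring, and the isopropenyl group stays on C2. In the product, C2 is part of a ring double bond, so the side chain's double bond now stands next to the ring's diene.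

The forecaster reasoned that the ring already keeps the two ends of the migration close, so that the hydrogen should have only a short way to go. It expected the isopropenyl group to help in two ways. The bond from the tertiary carbon to hydrogen was thought to be somewhat weaker than that of a secondary carbon, and the forecaster pictured some radical character at that carbon spreading into the side chain. The forecaster also argued that the added conjugation of the product would make the step run downhill. Both effects should bring the barrier down only a little, because the forecaster judged that the main cost would lie in the two partial bonds to the moving hydrogen. For the geometry, the hydrogen was expected to sit close to midway between its two carbons, and the breaking bond should be the slightly shorter of the two. The forecaster concluded that the transition state would be central.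

Now to the optimised structures, geometry to begin with. At the start the hydrogen is bound in the ordinary way, with H2-C2 measuring 1.11 Å at the reactant end of the path. At the saddle point the calculation finds H2-C2 measuring 1.50 Å at the transition state. The forecast of 1.43 Å for H2-C2 came out 0.07 Å too short, which counts as a hit. The other contact of the hydrogen is the new one, and its final value is H2-C9 measuring 1.11 Å at the product end of the path. On the way there the structure shows H2-C9 measuring 1.54 Å at the transition state. For this bond, the forecast of 1.48 Å for H2-C9 came out 0.06 Å too short, which counts as a hit.

The next question is how the bonding is shared out at that point. A word on the measures used: the bond orders are of Wiberg's kind, in the IAO basis and the charges are IAO charges, at B3LYP-D3(BJ)/def2-SVP. The hydrogen has a bond order of 0.44 for H2-C2 at the transition state and a bond order of 0.42 for H2-C9. Around the carbon chain the same analysis gives a bond order of 1.32 for C2-C8, a bond order of 1.48 for C8-C1 and a bond order of 1.42 for C1-C3. The remaining link has a bond order of 1.41 for C3-C9. In terms of progress, on average the two forming and breaking bonds stand at 48% of their change in bond order. As to where the saddle point lies along the way, the blind forecast that the transition state would be central holds: this is a central transition state.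

A synthetic chemist also asks whether the moving hydrogen carries charge. The analysis has H2 with a charge of 0.13 e at the reactant end of the path and H2 with a charge of 0.12 e at the transition state.

What remains is the energy. The convention comes before the numbers: barriers are counted from the reactant at its lowest located minimum; unless something else is named they are given in electronic energy, in the gas phase, at ωB97M-V/def2-TZVP//B3LYP-D3(BJ)/def2-SVP. Across the step as a whole, the computed balance is a reaction energy in electronic energy between the separate, relaxed molecules of the two sides at ωB97M-V/def2-TZVP//B3LYP-D3(BJ)/def2-SVP in the gas phase that comes to -4.9 kcal/mol. On the surroundings, going from the gas phase to a conductor-like polarizable continuum model of toluene at B3LYP-D3(BJ)/def2-SVP, in electronic energy, moves the barrier, counted from the reactant at its lowest located minimum, by 0.1 kcal/mol, which counts as about the same. With the second medium, going from the gas phase to a conductor-like polarizable continuum model of acetonitrile at B3LYP-D3(BJ)/def2-SVP, in electronic energy, moves the barrier, counted from the reactant at its lowest located minimum, by 0.2 kcal/mol, which counts as about the same. One other functional yields a 38.1 kcal/mol barrier in electronic energy above the reactant at its lowest located minimum at PBE0-D3(BJ)/def2-TZVP//B3LYP-D3(BJ)/def2-SVP in the gas phase. The climb itself comes out as a 41.9 kcal/mol barrier in electronic energy above the reactant at its lowest located minimum at ωB97M-V/def2-TZVP//B3LYP-D3(BJ)/def2-SVP in the gas phase. The blind forecast of 35.0 kcal/mol for the barrier in electronic energy above the reactant at its lowest located minimum at ωB97M-V/def2-TZVP//B3LYP-D3(BJ)/def2-SVP in the gas phase came out 6.9 kcal/mol too low.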